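Of the two new bonds in this step, which one gets there first, and what does the step cost?

Start from the drawing: `C1C[N+:4]([O-:8])=[CH:5]C1.CC[N:6]=[C:3]=[S:2]>>CC/[N:6]=[C:3]1\[C@H:5]2CCC[N:4]2[O:8][S:2]1`. As drawn, from left to right, this step is a 1,3-dipolar cycloaddition of a nitrone to an isothiocyanate. This way round at the carbon-sulfur double bond is one of several ways in which these two partners could add: at either double bond of the isothiocyanate group, and either way round at each; calculation alone does not settle which way such partners take in an experiment.

First the cast: partner A is `[O-:8][N+:4]1=[CH:5]CCC1`, which bears N4, C5 and O8, and partner B is `CC[N:6]=[C:3]=[S:2]`, which bears S2, C3 and N6. Partner A is a five-membered ring. N4 carries a formal positive charge and O8 a formal negative one, and N4 is double-bonded to C5, which carries one hydrogen. Partner B has an ethyl group on N6, and N6 is double-bonded to C3, which is double-bonded to S2.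

Two bonds form: C5-C3 and O8-S2. C5-N4 drops to a single bond, and C3-S2 drops to a single bond. N6-C3 is drawn double on both sides. The product holds two fused five-membered rings.

For later: the bond orders are of Wiberg's kind, in the IAO basis and the charges are IAO charges, at B3LYP-D3(BJ)/def2-SVP. Do C5-C3 and O8-S2 form in one go, or does one of them open up first? How far has each come at the saddle point?

The optimised structure has 1.90 Å for C5-C3 and 2.48 Å for O8-S2 at the transition state. For comparison, the path finishes with a C5-C3 distance of 1.55 Å at the product end of the path and an O8-S2 distance of 1.78 Å. The bond order of C5-C3 at the transition state, 0.55, is larger than that of O8-S2, 0.29. C5-C3 has covered 58% of the way to its product bond order at the transition state, while O8-S2 has covered 34% of the way to its product bond order. Along the path O8-S2 lags behind C5-C3. The pair has a synchronicity of 0.74 at the transition state.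

And the three bonds already in place? The same structure has a bond order of 1.20 for C5-N4 at the transition state, a bond order of 1.46 for C3-S2 and a bond order of 1.86 for N6-C3.

Where on the path does all this lie? The saddle point is central, and the path runs in one stage.

What happens to the formal negative charge on O8 along the way? The path takes O8 from a charge of -0.53 e on O8 at the reactant end of the path to a charge of -0.32 e on O8 at the transition state. S2 runs from a charge of -0.14 e on S2 at the reactant end of the path to a charge of -0.04 e on S2 at the transition state.

Now the price. Unless something else is named, barriers are counted from the complex of the two partners and given in free energy (harmonic, 1 atm), in the gas phase, at B3LYP-D3(BJ)/def2-TZVP//B3LYP-D3(BJ)/def2-SVP. The calculation gives a 39.3 kcal/mol barrier in free energy (harmonic, 1 atm) above the complex of the two partners at B3LYP-D3(BJ)/def2-TZVP//B3LYP-D3(BJ)/def2-SVP in the gas phase.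

What does bending each partner into shape cost in electronic energy? The electronic distortion energy of partner A at B3LYP-D3(BJ)/def2-SVP in the gas phase, 17.5 kcal/mol, is smaller than that of partner B, 26.1 kcal/mol. Against those two stands an electronic interaction energy of -22.3 kcal/mol between the two distorted partners at the transition state at B3LYP-D3(BJ)/def2-SVP in the gas phase.

Where does the step end? Last comes a 23.2 kcal/mol reaction energy in free energy (harmonic, 1 atm) between the minima at the two ends of the path at B3LYP-D3(BJ)/def2-TZVP//B3LYP-D3(BJ)/def2-SVP in the gas phase.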